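`C[C@@H:4](O)[CH2:7][O:2][CH:8]=[O:1]`

Start with the drawing. C4 carries a methyl group, a hydroxyl group and one hydrogen, and it is joined to the methylene carbon C7. C7 carries the oxygen O2, and O2 links it to C8, the carbon of a formate group. C8 holds the hydrogen H8 and a double bond to O1. So this is a formate ester of a small diol, with the formyl hydrogen at one end of the chain and the substituted carbon C4 at the other.

The step as drawn is `C[C@@H:4](O)[CH2:7][O:2][CH:8]=[O:1]>>[O+:1]#[C-:8].C[CH2:4]O.[O:2]=[CH2:7]`. The molecule comes apart into three small ones: carbon monoxide from C8 and O1, formaldehyde from C7 and O2, and ethanol from the unit around C4, which takes up H8. Bond by bond, C4-H8 forms, while C8-H8, C4-C7 and O2-C8 break. C7-O2 rises to a double bond, and C8-O1 ends as the triple bond of carbon monoxide. H8 has to travel from C8 across to C4, and at the transition state C4, C7, O2, C8 and H8 make up a ring of five atoms, with O1 outside it.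

The forecaster judged this arrangement to be cramped. It reasoned that H8 would have to bridge two carbons kept apart by an oxygen and a methylene. It argued that cleaving a carbon-carbon single bond and an ester bond in the same motion would push the barrier up as well. It thought the hydroxyl and methyl groups on C4 would give only modest help as C4-C7 loosens. The forecaster concluded that the barrier would stand above ordinary pericyclic values.

For the sequence, the forecaster pictured the transfer of H8 as the trigger. It reasoned that electron density would flow into the former carbonyl as H8 leaves C8, and that this flow would expel the oxygen O2. The forecaster concluded that C4-H8 should form ahead of the break in O2-C8, with carbon monoxide lagging behind. It expected the transition state to lie late and look like the products, since the whole process should cost energy. It expected the shift of H8 to be essentially complete at that point. The forecaster pictured the loss of carbon monoxide as a distinct motion after that shift. It concluded that the path would run in two stages through its single transition state.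

Now to what the calculation has for this step. Energies are given in electronic energy at B3LYP-D3(BJ)/def2-SVP in the gas phase, unless something else is named, and a barrier is counted from the minimum at the reactant end of the path. Charges are IAO charges and bond orders are Wiberg bond orders in the IAO basis.

Four bonds are the ones to watch along the path: C4-H8, C8-H8, C4-C7 and O2-C8. 1% into the stretch of the path in which the bonds change, the electronic energy at B3LYP-D3(BJ)/def2-SVP in the gas phase stands at 44.4 kcal/mol above the minimum at the reactant end of the path; C4-H8 is 1.96 Å long (bond order 0.02), C8-H8 is 1.09 Å long (0.88), C4-C7 is 1.96 Å long (0.84), O2-C8 is 1.40 Å long (1.04).

The next thing to look for is the top of the path. How high is it? The calculation arrives at a barrier in electronic energy above the minimum at the reactant end of the path at B3LYP-D3(BJ)/def2-SVP in the gas phase that comes to 91.6 kcal/mol. Beside it stands a barrier in electronic energy above the minimum at the reactant end of the path at ωB97M-V/def2-TZVP//B3LYP-D3(BJ)/def2-SVP in the gas phase that comes to 94.2 kcal/mol. For the height of the climb, the blind forecast of 75.0 kcal/mol for the barrier in electronic energy above the minimum at the reactant end of the path at B3LYP-D3(BJ)/def2-SVP in the gas phase came out 16.6 kcal/mol too low.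

Where on the path does this top lie? The transition state lies at 42% of the stretch of the path in which the bonds change. The blind forecast that the transition state would be late does not hold: judged by how far the bond changes have come, the transition state is central.

Now the same four bonds again, past the transition state. 50% into the stretch of the path in which the bonds change, the electronic energy at B3LYP-D3(BJ)/def2-SVP in the gas phase stands at 87.8 kcal/mol above the minimum at the reactant end of the path; C4-H8 is 1.20 Å long (bond order 0.66), C8-H8 is 1.61 Å long (0.22), C4-C7 is 2.29 Å long (0.21), O2-C8 is 1.71 Å long (0.49). At 50% of that stretch the path is not yet at its end: the energy there lies 57.9 kcal/mol above the minimum at the product end of the path. The whole step has a reaction energy in electronic energy between the minima at the two ends of the path at B3LYP-D3(BJ)/def2-SVP in the gas phase that comes to 29.9 kcal/mol.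

Do the bonds change together or one after the other? Along the path C8-H8 and O2-C8 change together. The pair to look at now is C4-H8 and O2-C8. C4-H8 reaches half of its change at 43% of the stretch of the path in which the bonds change, and O2-C8 reaches half of its change at 45% of that stretch. C4-H8 and O2-C8 are about equally far along at the transition state. The shift of H8 is less complete at that point than the forecaster expected. As for the sequence, the blind forecast that C4-H8 would change before O2-C8 along the path stays open: the calculation does not settle it. The forecast that the path would run in two stages does not hold: along the path the bonds change in one stage.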